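Look with me at two molecules, `FC(F)(F)[CH2:2][C:1][Cl:7]` and `CO[CH2:2][C:1][Cl:7]`, the trifluoromethyl member and the methoxy member of a series of five. What do you see at the carbon that carries the chlorine? That carbon, C1, has just two bonds as drawn: it is a carbene centre. Its neighbour C2 is a methylene carbon with two hydrogens and one group, and one of those hydrogens, H2, is the atom that moves.

Here is the step, written out for the trifluoromethyl member: `FC(F)(F)[CH2:2][C:1][Cl:7]>>FC(F)(F)/[CH:2]=[CH:1]/[Cl:7]`. What happens in it? H2 leaves C2 and lands on the neighbouring C1. The H2-C1 bond forms, the H2-C2 bond breaks, and C2-C1 rises to a double bond. You can count this off the drawing: one bond forms and one breaks, along an open chain. All five members do this, and each ends as an alkene with chlorine on C1 and the group on C2, as in `CO/C=C/Cl`.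

What changes from member to member? One thing: the group on C2, attached directly to the carbon that gives up H2. Here are the other three carbenes: `Cl[C:1][CH2:2]c1ccc(Br)cc1`, the 4-bromophenyl member; `C[CH2:2][C:1]Cl`, the methyl member; and `F[CH2:2][C:1][Cl:7]`, the fluoro member. Now sort all five by the atom that touches C2. Three members attach through carbon: trifluoromethyl, 4-bromophenyl and methyl. In the trifluoromethyl member that carbon carries three fluorines, and in the methyl member it carries three hydrogens. In the 4-bromophenyl member it belongs to a six-membered ring, with bromine on the ring carbon opposite. The methoxy member attaches through oxygen, and the fluoro member through fluorine itself. That gives you three classes as drawn, and in every one of them C1 receives H2.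

Two questions are open. How high is the climb from each carbene to its transition state? And which other quantity changes from member to member along with that climb: a length at the transition state, the progress of the two bonds to H2, or the reaction energy? We take them one at a time.

You need a convention for the energies, and here it is: the level is ωB97M-V/def2-TZVP//B3LYP-D3(BJ)/def2-SVP in the gas phase and the energies are given in electronic energy, unless something else is named; a barrier is counted from the reactant at its lowest located minimum. How high are the barriers, then? Keep the atom that touches C2 in mind as you read the next line. In rising order of the barrier in electronic energy above the reactant at its lowest located minimum at ωB97M-V/def2-TZVP//B3LYP-D3(BJ)/def2-SVP in the gas phase: the methoxy member, 4.7 kcal/mol; the 4-bromophenyl member, 8.1 kcal/mol, and the methyl member, 8.6 kcal/mol, about the same; the fluoro member, 12.6 kcal/mol; the trifluoromethyl member, 16.0 kcal/mol. Across the five members you have a range of 11.3 kcal/mol between the lowest and the highest value of the barrier in electronic energy above the reactant at its lowest located minimum at ωB97M-V/def2-TZVP//B3LYP-D3(BJ)/def2-SVP in the gas phase in the series. Beside it stands a range of 10.5 kcal/mol between the lowest and the highest value of the barrier in electronic energy above the reactant at its lowest located minimum at B3LYP-D3(BJ)/def2-SVP in the gas phase in the series.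

Now go to the transition states themselves. How long is H2-C2 at that point? In rising order of the length of H2-C2 at the transition state: the methoxy member, 1.23 Å; the 4-bromophenyl member, 1.29 Å, and the fluoro member, 1.29 Å, and the methyl member, 1.30 Å, and the trifluoromethyl member, 1.31 Å, about the same. A length is one measure, and bond orders are another, with a convention of their own: bond orders are Wiberg bond orders in the IAO basis, at B3LYP-D3(BJ)/def2-SVP. How far has the breaking bond come? In rising order of the share of its change in bond order that H2-C2 has made at the transition state: the methoxy member, 35%; the 4-bromophenyl member, 44%, and the fluoro member, 45%, and the methyl member, 47%, and the trifluoromethyl member, 49%, about the same. And the bond forming at the other side of H2? In rising order of the share of its change in bond order that H2-C1 has made at the transition state: the methoxy member, 32%; the 4-bromophenyl member, 41%, and the fluoro member, 42%, and the methyl member, 45%, and the trifluoromethyl member, 46%, about the same. You can also ask for one figure per member that covers both bonds. In rising order of the mean share of their change in bond order that the forming and breaking bonds have made at the transition state: the methoxy member, 33%; the 4-bromophenyl member, 43%, and the fluoro member, 44%, and the methyl member, 46%, and the trifluoromethyl member, 47%, about the same.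

Where does that leave the methoxy member on its path? The transition state of the methoxy member is early, and at the transition state of the methoxy member, H2-C2 and H2-C1 are about equally far along. What about the other four? The transition state of the 4-bromophenyl member is central, and the transition state of the methyl member is central. For the two remaining members, the transition state of the fluoro member is central, and the transition state of the trifluoromethyl member is central.

One quantity is left, and it belongs to the whole step, from carbene to alkene: the reaction energy. Start again with the carbene you met at the outset, the one with three fluorines on the carbon next to C2. The calculation arrives at a reaction energy for the trifluoromethyl member of -57.5 kcal/mol in electronic energy between the separate, relaxed molecules of the two sides at ωB97M-V/def2-TZVP//B3LYP-D3(BJ)/def2-SVP in the gas phase. Move to the six-membered ring on C2 and you find a reaction energy for the 4-bromophenyl member of -60.0 kcal/mol in electronic energy between the separate, relaxed molecules of the two sides at ωB97M-V/def2-TZVP//B3LYP-D3(BJ)/def2-SVP in the gas phase. Turn to oxygen on C2 and there is a reaction energy for the methoxy member of -60.7 kcal/mol in electronic energy between the separate, relaxed molecules of the two sides at ωB97M-V/def2-TZVP//B3LYP-D3(BJ)/def2-SVP in the gas phase. Then comes a reaction energy for the methyl member of -58.5 kcal/mol in electronic energy between the separate, relaxed molecules of the two sides at ωB97M-V/def2-TZVP//B3LYP-D3(BJ)/def2-SVP in the gas phase. With fluorine on C2 you get a reaction energy for the fluoro member of -54.9 kcal/mol in electronic energy between the separate, relaxed molecules of the two sides at ωB97M-V/def2-TZVP//B3LYP-D3(BJ)/def2-SVP in the gas phase.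

Does the reaction energy go along with the barrier here?

Among the five members, in six of the seven pairs that differ in both, the lower barrier in electronic energy above the reactant at its lowest located minimum at ωB97M-V/def2-TZVP//B3LYP-D3(BJ)/def2-SVP in the gas phase goes with the lower reaction energy between the separate, relaxed molecules of the two sides, in the other one with the higher; in two further pairs the barrier differs though the reaction energy does not.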